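Two new bonds have to form in `C/[CH:1]=[CH:6]/[CH:9]=[CH:2]/Cl.Fc1cccc([CH:7]=[O:8])c1>>C[C@@H:1]1[CH:6]=[CH:9][C@H:2](Cl)[O:8][C@H:7]1c1cccc(F)c1`: C1-C7 and C2-O8. The drawn structures show what else changes. C7-O8 drops to a single bond, as do C1-C6 and C9-C2, while C6-C9 rises to a double bond. The methyl group stays on C1, the chlorine on C2 and the fluorinated aryl ring on C7, and the product carries a ring of six atoms: C1, C6, C9, C2, O8 and C7. As drawn, from left to right, this step is a hetero-Diels-Alder reaction of a diene with a heterodienophile. The saddle point between these structures is the exo one. How high is that saddle point? Which kind of energy is being quoted, and from which zero is it counted?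

What follows is electronic energy at ωB97M-V/def2-TZVP on geometries from B3LYP-D3(BJ)/def2-SVP in the gas phase, with each barrier counted from the separated molecules, wherever nothing else is named. The calculation places the saddle point at a 26.9 kcal/mol barrier above the separated molecules, in electronic energy at ωB97M-V/def2-TZVP//B3LYP-D3(BJ)/def2-SVP in the gas phase. On the ladder of energies, the next rung is a 28.6 kcal/mol barrier above the separated molecules, in electronic energy with zero-point energy at ωB97M-V/def2-TZVP//B3LYP-D3(BJ)/def2-SVP in the gas phase. The rung after that is a 27.7 kcal/mol barrier above the separated molecules, in enthalpy at ωB97M-V/def2-TZVP//B3LYP-D3(BJ)/def2-SVP in the gas phase. Free energy opens a new part of the ladder, with a 42.2 kcal/mol barrier above the separated molecules, in free energy (harmonic, 1 atm) at ωB97M-V/def2-TZVP//B3LYP-D3(BJ)/def2-SVP in the gas phase. The treatment of the low modes enters next, giving a 43.2 kcal/mol barrier above the separated molecules, in free energy (low modes after Grimme, 1 atm) at ωB97M-V/def2-TZVP//B3LYP-D3(BJ)/def2-SVP in the gas phase. The standard state of a free energy fixes the reference at which each species is counted; for dissolved species that reference is a concentration, whereas for a gas it is a pressure. Changing the standard state gives a 40.3 kcal/mol barrier above the separated molecules, in free energy (harmonic, 1 M) at ωB97M-V/def2-TZVP//B3LYP-D3(BJ)/def2-SVP in the gas phase. The corresponding value for the other treatment of the low modes is a 41.3 kcal/mol barrier above the separated molecules, in free energy (low modes after Grimme, 1 M) at ωB97M-V/def2-TZVP//B3LYP-D3(BJ)/def2-SVP in the gas phase.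

The zero is still open to choice. Two partners can be counted from the separated molecules or from the complex that they form. This second zero gives a 30.1 kcal/mol barrier above the complex of the two partners, in electronic energy at ωB97M-V/def2-TZVP//B3LYP-D3(BJ)/def2-SVP in the gas phase. For the free energy, the same zero gives a 33.3 kcal/mol barrier above the complex of the two partners, in free energy (low modes after Grimme, 1 M) at ωB97M-V/def2-TZVP//B3LYP-D3(BJ)/def2-SVP in the gas phase. How far apart do the two zeros lie on the geometries themselves? Counted from the complex of the two partners the barrier in electronic energy at B3LYP-D3(BJ)/def2-SVP in the gas phase is 4.9 kcal/mol higher than counted from the separated molecules. One caution: in a basis of this size each partner borrows the other's basis functions once the two are close, which lowers the complex and the transition state by a few kcal/mol against the separated molecules (basis-set superposition).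

Where does the step lead? The step has a reaction energy that comes to -20.8 kcal/mol between the minima at the two ends of the path, in electronic energy at B3LYP-D3(BJ)/def2-SVP in the gas phase. The ring closure shows a reaction energy that comes to -24.8 kcal/mol between the minima at the two ends of the path, in electronic energy at ωB97M-V/def2-TZVP//B3LYP-D3(BJ)/def2-SVP in the gas phase.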